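What sits on the reacting atoms of `O=c1o[cH:7][cH:8][cH:3][c:4]1C(F)(F)F.c1coc([C:9]#[CH:5])c1>>O=C1O[C@@H:7]2[CH:8]=[CH:3][C@@:4]1(C(F)(F)F)[CH:5]=[C:9]2c1ccco1`? C4 carries the trifluoromethyl group and is bonded to the carbonyl carbon of the lactone. C7 is bonded to the ring oxygen. C9 carries the furan ring, and C5 is the alkyne end with its hydrogen. Which bonds have to change? C4-C5 and C7-C9 form, C3-C8 rises to a double bond, C5-C9 drops from a triple to a double bond, and C3-C4 and C7-C8 drop to single bonds.

The step drawn here, read from left to right, is a Diels-Alder reaction of a 2-pyrone with an alkyne.

What could be guessed from these structures alone? The forecaster reasoned that the trifluoromethyl group pulls electron density out of the pyrone. It reasoned that the furyl-bearing alkyne would be a well-matched partner for such a ring. The barrier should then sit below that of a bare pyrone with a plain alkyne. Against this, the forecaster argued that an alkyne is a stiff partner and that the pyrone must give up its delocalization and bend its lactone into a bridge. For the reaction energy, the forecaster reasoned that two sigma bonds replacing two pi bonds should pay strongly. It expected part of that to be paid back by the lost delocalization and by the bicyclic lactone. The furyl group was thought to give up some conjugation as well.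

What must be fixed before any number can mean something? Throughout, the level is ωB97M-V/def2-TZVP//B3LYP-D3(BJ)/def2-SVP in the gas phase and the energies are given in electronic energy, unless something else is named; a barrier is counted from the separated molecules. How high is the saddle point? The calculation places it at a barrier of 20.8 kcal/mol in electronic energy above the separated molecules at ωB97M-V/def2-TZVP//B3LYP-D3(BJ)/def2-SVP in the gas phase.

The blind forecast of 24.0 kcal/mol for the barrier in electronic energy above the separated molecules at ωB97M-V/def2-TZVP//B3LYP-D3(BJ)/def2-SVP in the gas phase came out 3.2 kcal/mol too high.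

Does that number stay put when the kind of energy changes? The first correction yields a barrier of 21.4 kcal/mol in electronic energy with zero-point energy above the separated molecules at ωB97M-V/def2-TZVP//B3LYP-D3(BJ)/def2-SVP in the gas phase. Next comes a barrier of 21.0 kcal/mol in enthalpy above the separated molecules at ωB97M-V/def2-TZVP//B3LYP-D3(BJ)/def2-SVP in the gas phase. The free energy of activation is the free energy of the saddle point minus that of the starting molecules, and it is the quantity that enters the rate constant. Here the calculation arrives at a barrier of 34.6 kcal/mol in free energy (harmonic, 1 atm) above the separated molecules at ωB97M-V/def2-TZVP//B3LYP-D3(BJ)/def2-SVP in the gas phase. A different treatment of the low modes brings a barrier of 35.5 kcal/mol in free energy (low modes after Grimme, 1 atm) above the separated molecules at ωB97M-V/def2-TZVP//B3LYP-D3(BJ)/def2-SVP in the gas phase. The other standard state brings a barrier of 32.7 kcal/mol in free energy (harmonic, 1 M) above the separated molecules at ωB97M-V/def2-TZVP//B3LYP-D3(BJ)/def2-SVP in the gas phase, and beside it stands a barrier of 33.7 kcal/mol in free energy (low modes after Grimme, 1 M) above the separated molecules at ωB97M-V/def2-TZVP//B3LYP-D3(BJ)/def2-SVP in the gas phase.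

What if only the method changes? Keeping the structures of the saddle point and of the minima on both sides as B3LYP-D3(BJ)/def2-SVP gave them, the barrier in electronic energy above the separated molecules in the gas phase is 15.9 kcal/mol at B3LYP-D3(BJ)/def2-SVP, 15.1 kcal/mol at B3LYP-D3(BJ)/6-31G(d), 17.1 kcal/mol at PBE0-D3(BJ)/def2-TZVP, 19.7 kcal/mol at ωB97X-D/def2-SVP and 20.8 kcal/mol at ωB97M-V/def2-TZVP. Each of these can be set against the level of the geometries. To begin with, in electronic energy in the gas phase, the change from B3LYP-D3(BJ)/def2-SVP to B3LYP-D3(BJ)/6-31G(d)//B3LYP-D3(BJ)/def2-SVP moves the barrier, counted from the separated molecules, by 0.8 kcal/mol, which counts as about the same. Then, in electronic energy in the gas phase, the change from B3LYP-D3(BJ)/def2-SVP to PBE0-D3(BJ)/def2-TZVP//B3LYP-D3(BJ)/def2-SVP raises the barrier, counted from the separated molecules, by 1.2 kcal/mol. Finally, in electronic energy in the gas phase, the change from B3LYP-D3(BJ)/def2-SVP to ωB97X-D/def2-SVP//B3LYP-D3(BJ)/def2-SVP raises the barrier, counted from the separated molecules, by 3.8 kcal/mol.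

Where does the step lead? The step shows a reaction energy of -35.3 kcal/mol in electronic energy between the minima at the two ends of the path at ωB97M-V/def2-TZVP//B3LYP-D3(BJ)/def2-SVP in the gas phase. The calculation adds a reaction energy of -31.4 kcal/mol in electronic energy between the minima at the two ends of the path at B3LYP-D3(BJ)/def2-SVP in the gas phase. The step also carries a reaction energy of -42.1 kcal/mol in electronic energy between the separate, relaxed molecules of the two sides at ωB97M-V/def2-TZVP//B3LYP-D3(BJ)/def2-SVP in the gas phase.

The blind forecast of -21.0 kcal/mol for the reaction energy in electronic energy between the separate, relaxed molecules of the two sides at ωB97M-V/def2-TZVP//B3LYP-D3(BJ)/def2-SVP in the gas phase came out 21.1 kcal/mol too high.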